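Student: Where along its path does this shift of a carbon from one oxygen to another reach its top, and how high is that top?

Tutor: Start with what is drawn. The reactant is `C=[C:5](C)[O:2][C:6](=O)[C:1](N)=[O:4]` and the product is `C=[C:5](C)/[O+:4]=[C:1](/N)[C:6]([O-])=[O:2]`. C5 is a vinylic carbon that bears a methyl group and a terminal methylene group. In the reactant it hangs on O2, the single-bonded oxygen of an ester whose carbonyl carbon is C6. C6 is joined directly to C1, and C1 carries an amino group and the carbonyl oxygen O4. In the product C5 hangs on O4, which is drawn with a positive formal charge, and C6 belongs to a carboxylate group with a negative formal charge. So two bonds change as drawn. C5-O4 forms. C5-O2 breaks. The atoms C5, O2, C6, C1 and O4 make up a ring of five atoms at the transition state.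

What would one expect from the structures alone? The forecaster reasoned that only this one exchange of bonds takes place, so that the path should have a single transition state. The forecaster argued that a free vinyl cation would cost too much for a passage through it. The forecaster thought that separating charge without a surrounding medium is costly, so the product should lie above the reactant and the transition state should come late. On the sequence, the forecaster reasoned that the ester carbonyl could take up negative charge as C5 leaves, whereas O4 would become a nucleophile only as the amino group pushes electron density toward it. It reasoned that the old bond to O2 would therefore change ahead of the new bond to O4. For the height, the forecaster pictured a small cyclic transition state, a migrating vinylic carbon that should be reluctant to undergo substitution, and a costly product.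

Now walk the path from the reactant end. Two conventions are needed for that. For energies, unless something else is named, an energy here is an electronic energy at B3LYP-D3(BJ)/def2-SVP in the gas phase, and a barrier is counted from the minimum at the reactant end of the path. For the bonds, by bond order is meant the Wiberg bond order in the IAO basis, by charge the IAO charge.

Look at C5 and its two oxygen neighbours on the way up: 25% into the stretch of the path in which the bonds change, the electronic energy at B3LYP-D3(BJ)/def2-SVP in the gas phase stands at 30.1 kcal/mol above the minimum at the reactant end of the path; C5-O4 is 2.09 Å long (bond order 0.13), C5-O2 is 1.68 Å long (0.74).

On the number of stages: the blind forecast that the path would run in one stage holds: the path runs in one stage.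

Next, where is the top? The calculation finds that the transition state comes at 55% of the stretch of the path in which the bonds change. On its position: the blind forecast that the transition state would be late does not hold: judged by how far the bond changes have come, the transition state is central.

How far along is each of the two bonds when its own change is at its midpoint? The calculation finds that C5-O2 reaches half of its change at 48% of the stretch of the path in which the bonds change, and that C5-O4 reaches half of its change at 55% of that stretch. On the sequence: the blind forecast that C5-O2 would change before C5-O4 along the path has the numbers leaning in its favour: they put C5-O2 ahead, though not by enough on every measure for a firm call.

Then look at the same three atoms on the product side of the top: 76% into the stretch of the path in which the bonds change, the electronic energy at B3LYP-D3(BJ)/def2-SVP in the gas phase stands at 38.1 kcal/mol above the minimum at the reactant end of the path; C5-O4 is 1.64 Å long (bond order 0.70), C5-O2 is 2.12 Å long (0.17).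

What remains is the height. The calculation gives a barrier of 44.7 kcal/mol in electronic energy above the minimum at the reactant end of the path at B3LYP-D3(BJ)/def2-SVP in the gas phase. With the energy taken again on the same geometries, it gives a barrier of 45.3 kcal/mol in electronic energy above the minimum at the reactant end of the path at ωB97M-V/def2-TZVP//B3LYP-D3(BJ)/def2-SVP in the gas phase. On the height: the blind forecast of 42.0 kcal/mol for the barrier in electronic energy above the minimum at the reactant end of the path at B3LYP-D3(BJ)/def2-SVP in the gas phase came out 2.7 kcal/mol too low.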